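`C/[N:2]=[CH:5]/[O:9][CH:4]=O>>C[N:2]([CH:5]=[O:9])[CH:4]=O`

`COc1ccccc1[C:4](=O)[O:9]/[CH:5]=[N:2]/C>>COc1ccccc1[C:4](=O)[N:2](C)[CH:5]=[O:9]`

Each of the two reactions drawn here, read from left to right, is a Mumm rearrangement.

The single change between the two structures sits on C4: in the hydrogen member C4 carries a hydrogen atom, and in the 2-methoxyphenyl member it carries a benzene ring with a methoxy group on the ring carbon next to the one joined to C4. Around the reacting atoms, the two reactants are built the same way. N2 bears a methyl group and is double-bonded to C5; C5 bears one hydrogen and is singly bonded to O9; O9 is joined to C4, the carbon of a carbonyl group. In both reactions the new bond N2-C4 forms and the bond O9-C4 breaks. In the same step C5-N2 drops to a single bond and C5-O9 rises to a double bond. The varied group stands directly on C4, an atom that gains one bond and loses another, and it stays on C4 in the product. Each product has N2 carrying three carbon groups: the methyl group, the formyl group made up of C5 and O9, and the acyl group around C4. In the hydrogen member that acyl group is a second formyl group; in the 2-methoxyphenyl member it is a benzoyl group with the methoxy group still on its ring.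

Both members' barriers are counted from the reactant at its lowest located minimum; every barrier below is an electronic energy at B3LYP-D3(BJ)/def2-SVP; the energies in both media rest on the geometries optimised in the gas phase; no lower barrier is named where the two lie within 1.0 kcal/mol.

For the hydrogen member the barrier in the gas phase is 22.8 kcal/mol, for the 2-methoxyphenyl member it is 24.1 kcal/mol; between the two lies a gap of 1.3 kcal/mol, the hydrogen member being the lower.

The hydrogen member comes to a barrier of 21.9 kcal/mol in a conductor-like polarizable continuum model of toluene, the 2-methoxyphenyl member to one of 23.9 kcal/mol: the two lie 2.0 kcal/mol apart, and the hydrogen member has the lower barrier.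

Between the gas phase and the conductor-like model of toluene the two barriers move by -0.9 kcal/mol (the hydrogen member) and -0.2 kcal/mol (the 2-methoxyphenyl member); taken as the 2-methoxyphenyl member's barrier less the hydrogen member's, the gap is +1.3 kcal/mol in the gas phase and +2.0 kcal/mol in the conductor-like model of toluene, a move of 0.7 kcal/mol.

With 136 pairs of 109 reactions of this class counted, barriers move by 0.3 kcal/mol in the median, gaps by 0.3 kcal/mol, each taken without its sign; in eight of ten pairs the gap moves by 0.5 kcal/mol at most; among the 70 pairs with a called gap in the gas phase the order is the same in the conductor-like model of toluene for 61, the other way round for none and too close to call for 9; this pair is among those counted.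

Turning to a further pair of the class, the gap in the conductor-like model of toluene is estimated as the gap in the gas phase, plus or minus 0.5 kcal/mol in eight cases of ten; a barrier's own median move, 0.3 kcal/mol, does not exceed a gap's 0.3 kcal/mol; the 0.5 kcal/mol comes from the spread of the gaps' moves and says nothing of the error of the continuum model.

The gap of this pair moves by 0.7 kcal/mol, which lies beyond the 0.5 kcal/mol that covers eight cases of ten; the hydrogen member has the lower barrier in the gas phase and in the conductor-like model of toluene alike: the order holds.

How often such an estimate holds was counted on some computed cases of the class; for further cases it may hold less often.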